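Student: How high is the barrier of this step, when one saddle point can be quoted as so many different numbers?

Tutor: Let us begin with what is drawn: `CN(C)C(=O)c1ccc[n:9]c1.C=C[CH2:2][Cl:6]>>C=C[CH2:2][n+:9]1cccc(C(=O)N(C)C)c1.[Cl-:6]`. N9 is the nitrogen of a six-membered ring, and a single ring carbon separates it from the ring carbon that bears the dimethylamide group. C2 is a methylene carbon that carries Cl6 and a vinyl group. In the step as drawn, N9-C2 forms and C2-Cl6 breaks, which leaves a positively charged ring nitrogen and a free chloride.

The step drawn here, read from left to right, is a Menshutkin-type alkylation of an azine at nitrogen by an alkyl halide.

From these structures the forecaster reasoned that the dimethylamide group would draw electron density out of the ring. It reasoned that N9 should then be a weaker nucleophile and that the barrier should go up. The forecaster expected the vinyl group beside C2 to lower the barrier relative to a simple primary alkyl chloride. The forecaster expected the chloride leaving group to keep the barrier up as well. For the far end of the step, the forecaster expected a downhill reaction, and it reasoned that the electron-poor ring and the chloride leaving group should both pull the value toward the less negative side.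

Now to your question, with one convention for all that comes: energies are given in electronic energy at ωB97M-V/def2-TZVP//B3LYP-D3(BJ)/ma-def2-SVP (with p functions on hydrogen) in a conductor-like polarizable continuum model of acetonitrile, unless something else is named, and a barrier is counted from the separated molecules; the geometries were optimised in that medium too. For the saddle point of this step the calculation returns a barrier of 17.4 kcal/mol in electronic energy above the separated molecules at ωB97M-V/def2-TZVP//B3LYP-D3(BJ)/ma-def2-SVP (with p functions on hydrogen) in a conductor-like polarizable continuum model of acetonitrile. The blind forecast of 22.0 kcal/mol for the barrier in electronic energy above the separated molecules at ωB97M-V/def2-TZVP//B3LYP-D3(BJ)/ma-def2-SVP (with p functions on hydrogen) in a conductor-like polarizable continuum model of acetonitrile lies 4.6 kcal/mol over the calculated value.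

That value is one kind of energy among several, so let us walk through the others. Zero-point energy is the vibrational energy that a molecule keeps even in its lowest vibrational state, at every minimum and every saddle point. Once it is included, the saddle point shows a barrier of 17.5 kcal/mol in electronic energy with zero-point energy above the separated molecules at ωB97M-V/def2-TZVP//B3LYP-D3(BJ)/ma-def2-SVP (with p functions on hydrogen) in a conductor-like polarizable continuum model of acetonitrile. The next stop is a barrier of 17.9 kcal/mol in enthalpy above the separated molecules at ωB97M-V/def2-TZVP//B3LYP-D3(BJ)/ma-def2-SVP (with p functions on hydrogen) in a conductor-like polarizable continuum model of acetonitrile. The step to free energy brings us to a barrier of 28.2 kcal/mol in free energy (harmonic, 1 atm) above the separated molecules at ωB97M-V/def2-TZVP//B3LYP-D3(BJ)/ma-def2-SVP (with p functions on hydrogen) in a conductor-like polarizable continuum model of acetonitrile. A different treatment of the low modes leads to a barrier of 29.8 kcal/mol in free energy (low modes after Grimme, 1 atm) above the separated molecules at ωB97M-V/def2-TZVP//B3LYP-D3(BJ)/ma-def2-SVP (with p functions on hydrogen) in a conductor-like polarizable continuum model of acetonitrile. The other standard state, with the harmonic treatment, comes to a barrier of 26.3 kcal/mol in free energy (harmonic, 1 M) above the separated molecules at ωB97M-V/def2-TZVP//B3LYP-D3(BJ)/ma-def2-SVP (with p functions on hydrogen) in a conductor-like polarizable continuum model of acetonitrile. With both changes in place, the calculation arrives at a barrier of 27.9 kcal/mol in free energy (low modes after Grimme, 1 M) above the separated molecules at ωB97M-V/def2-TZVP//B3LYP-D3(BJ)/ma-def2-SVP (with p functions on hydrogen) in a conductor-like polarizable continuum model of acetonitrile.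

Student: And from where has all of this been counted?

Tutor: So far, from the separated molecules. The reactant end of the path has a minimum of its own, the complex that the two partners form. From that minimum the calculation has a barrier of 21.4 kcal/mol in electronic energy above the complex of the two partners at ωB97M-V/def2-TZVP//B3LYP-D3(BJ)/ma-def2-SVP (with p functions on hydrogen) in a conductor-like polarizable continuum model of acetonitrile. The same saddle point also shows a barrier of 21.3 kcal/mol in free energy (low modes after Grimme, 1 M) above the complex of the two partners at ωB97M-V/def2-TZVP//B3LYP-D3(BJ)/ma-def2-SVP (with p functions on hydrogen) in a conductor-like polarizable continuum model of acetonitrile. Counted from the complex of the two partners the barrier in electronic energy at B3LYP-D3(BJ)/ma-def2-SVP (with p functions on hydrogen) in a conductor-like polarizable continuum model of acetonitrile is 5.1 kcal/mol higher than counted from the separated molecules. The depth of the complex is no sharp number here: in a double-zeta basis close partners borrow each other's basis functions, and that lowers both the complex and the transition state by a few kcal/mol against the separated molecules.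

Student: Where does the step lead?

Tutor: The path has a reaction energy in electronic energy between the minima at the two ends of the path at ωB97M-V/def2-TZVP//B3LYP-D3(BJ)/ma-def2-SVP (with p functions on hydrogen) in a conductor-like polarizable continuum model of acetonitrile that comes to -12.2 kcal/mol. The same two minima show a reaction energy in electronic energy between the minima at the two ends of the path at B3LYP-D3(BJ)/ma-def2-SVP (with p functions on hydrogen) in a conductor-like polarizable continuum model of acetonitrile that comes to -19.5 kcal/mol. The step also has a reaction energy in electronic energy between the separate, relaxed molecules of the two sides at ωB97M-V/def2-TZVP//B3LYP-D3(BJ)/ma-def2-SVP (with p functions on hydrogen) in a conductor-like polarizable continuum model of acetonitrile that comes to -9.2 kcal/mol. The blind forecast of -4.0 kcal/mol for the reaction energy in electronic energy between the separate, relaxed molecules of the two sides at ωB97M-V/def2-TZVP//B3LYP-D3(BJ)/ma-def2-SVP (with p functions on hydrogen) in a conductor-like polarizable continuum model of acetonitrile lies 5.2 kcal/mol over the calculated value.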